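`CC(=O)[C:6]1=[CH:10][C@H:1]2[CH2:11][CH2:9][C@@H:7]1[C:5](C#N)=[C:2]2C#N`

On the carbons next to the bridgehead atoms C1 and C7 of the reactant stand an acetyl group and two cyano groups: C6, bonded to C7, bears the acetyl group; C5, also bonded to C7, bears one cyano group; and C2, bonded to C1, bears the other, while C10, a further neighbour of C1, bears a hydrogen. The step as drawn, with its labelled atoms, is `CC(=O)[C:6]1=[CH:10][C@H:1]2[CH2:11][CH2:9][C@@H:7]1[C:5](C#N)=[C:2]2C#N>>CC(=O)[c:6]1[cH:10][cH:1][c:2](C#N)[c:5](C#N)[cH:7]1.[CH2:11]=[CH2:9]`. As drawn, from left to right, this step is a retro-Diels-Alder loss of an alkene from a bicyclooctadiene to an arene. The left side holds one molecule, `CC(=O)[C:6]1=[CH:10][C@H:1]2[CH2:11][CH2:9][C@@H:7]1[C:5](C#N)=[C:2]2C#N`, in which C1 and C7 are joined by three two-carbon bridges: C10 and C6, C2 and C5, and C11 and C9. C11 and C9 are methylene carbons, each bound to one bridgehead and to the other methylene carbon. C1 and C7 each carry one hydrogen and are drawn as stereocentres. The right side holds two molecules: the arene `CC(=O)[c:6]1[cH:10][cH:1][c:2](C#N)[c:5](C#N)[cH:7]1`, whose six-membered carbon ring consists of C1, C10, C6, C7, C5 and C2, and ethene `[CH2:11]=[CH2:9]`, made up of C11 and C9. Neither product has a stereocentre. C1-C11 and C7-C9 break, and these two bonds are gone on the product side. No bond on the product side joins two atoms that were unbonded in the reactant. C9-C11, single in the reactant, rises to a double bond in ethene. C1-C10, C1-C2, C6-C7 and C7-C5 are single bonds in the reactant and gain double-bond character in the arene ring. C10-C6 and C5-C2, drawn double in the reactant, are ring bonds of the arene on the product side. Electronic energies in the gas phase are used throughout; reaction energies are differences between the separate, relaxed molecules of the two sides; one set of geometries, optimised at B3LYP-D3(BJ)/def2-SVP, serves both levels. For this step the calculation gives a reaction energy of 6.2 kcal/mol at B3LYP-D3(BJ)/def2-SVP and of 0.4 kcal/mol at B3LYP-D3(BJ)/def2-TZVP; that is a shift of -5.8 kcal/mol. For this class (149 counted steps), shifts run from -6.6 kcal/mol to -5.8 kcal/mol in eight cases of ten, with a median of -6.1 kcal/mol; this step is among those counted and lies at the upper end of that span. On a further step of the class, the class's rule gives its reaction energy at B3LYP-D3(BJ)/def2-TZVP as the one at B3LYP-D3(BJ)/def2-SVP less 6.1 kcal/mol; the margin is 0.5 kcal/mol, that span's farthest reach from its median; the margin is on the shift between the two levels alone, not on how accurate either level is. Worked on this step, 6.2 kcal/mol less 6.1 kcal/mol makes 0.1 kcal/mol; the calculation at B3LYP-D3(BJ)/def2-TZVP has 0.4 kcal/mol; 0.3 kcal/mol apart, inside the margin. With the geometries unchanged, a better level, ωB97M-V/def2-TZVP, gives this step a reaction energy of +8.7 kcal/mol.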